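`FC(F)(F)[C:6]#[N+:3][O-:8].COc1ccc(C[C:4]#[CH:9])cc1`

The ring in which the bonds change has five atoms, C6, N3 and O8 from one molecule and C4 and C9 from the other, and the reaction as drawn is `FC(F)(F)[C:6]#[N+:3][O-:8].COc1ccc(C[C:4]#[CH:9])cc1>>COc1ccc(C[c:4]2[c:6](C(F)(F)F)[n:3][o:8][cH:9]2)cc1`. One molecule is a chain of three atoms. C6 is triple-bonded to N3, N3 carries a formal positive charge, and O8, singly bonded to N3, carries a formal negative charge. A trifluoromethyl group sits on C6, the carbon end of the chain. The other molecule has its triple bond, C4-C9, at the end of a carbon chain. C9 carries a hydrogen. C4 carries a methylene group, and that methylene links to a benzene ring with a methoxy group in the para position. Two bonds form as the molecules join: C6-C4 ties the carbon end of the three-atom chain to the carbon with the methylene group, and O8-C9 ties its oxygen end to the carbon with the hydrogen. C6-N3 drops from a triple to a double bond, and C4-C9 drops from a triple to a double bond. The product has a new five-membered ring, with the formal charges on N3 and O8 gone; C6 and C4 are neighbours bearing the trifluoromethyl and methylene groups, and C9 bears its hydrogen beside O8.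

We have computed 47 reactions of this reaction's class ourselves and counted them into a card (the numbers of one class's reactions, counted together); as drawn, each of them is a 1,3-dipolar cycloaddition of a nitrile oxide to an alkyne; all of them pair a nitrile oxide with a terminal alkyne; of each the card counts the path that bonds the substituted carbon of the alkyne to the carbon end of the dipole. Measured from the separated molecules, every barrier here is an electronic energy at ωB97M-V/def2-TZVP//B3LYP-D3(BJ)/def2-SVP in the gas phase. The barriers on the card centre on a median of 14.2 kcal/mol and, for eight of ten, stay between 10.7 kcal/mol and 16.7 kcal/mol. Estimating each member by the median of all the others gives a mean absolute error of 1.9 kcal/mol, and 66% of the members come out within two kcal/mol. Made without this reaction, the estimate is 14.4 kcal/mol. The barrier that the calculation finds for this reaction is 12.2 kcal/mol. Among the card's barriers this one lies inside the span that holds eight of ten. At 2.2 kcal/mol too high, the estimate's miss is about as large as the card's mean error of 1.9 kcal/mol. At the saddle point, for C6-C4 the card's middle eight tenths run from 2.20 Å to 2.29 Å, the card's estimate is 2.25 Å, the calculated length 2.26 Å; for O8-C9 the card's middle eight tenths run from 2.26 Å to 2.39 Å, the card's estimate is 2.33 Å, the calculated length 2.32 Å.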